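The question is what happens when the two molecules of `O=[C:9]=[CH:7]Br.C[Si](C)(C)CC[CH:1]=[O:6]>>C[Si](C)(C)CC[C@H:1]1[C@H:7](Br)[C:9](=O)[O:6]1` meet, how high the barrier is and what the transition state looks like.

The forecaster thought that the two molecules would close a four-membered ring in a single event. As drawn, from left to right, this step is a [2+2] cycloaddition of a ketene with a carbonyl compound to a beta-lactone. Partner A is `O=[C:9]=[CH:7]Br`, which bears C7 and C9, and partner B is `C[Si](C)(C)CC[CH:1]=[O:6]`, which bears C1 and O6.

The drawing fixes what must change. C7 carries the bromine and one hydrogen. C9 is the central carbon of the cumulated unit and is doubly bonded to its own oxygen. C1 carries one hydrogen and a two-carbon chain that ends in a trimethylsilyl group. The new bond C7-C1 forms between two carbons, and the new bond C9-O6 forms between the central carbon of partner A and the oxygen of partner B. C7-C9 drops to a single bond, and C1-O6 drops to a single bond as well. The product is drawn with a four-membered ring. C7 keeps its bromine there, and C9 keeps its doubly bonded oxygen.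

The forecaster reasoned that O6 would be the nucleophilic end and would reach for C9. It reasoned that C9 should be the electrophilic site of partner A, with the cumulated pi system and the oxygen pulling density away from it. The forecaster thought that C7 would carry the nucleophilic character of partner A and would approach the electrophilic C1. The forecaster expected the bromine on C7 to make C9 more electrophilic by its inductive pull. For the barrier, the forecaster reasoned that O6 would be a weak nucleophile and that this would keep the climb up. It also reasoned that forming the ring would cost energy, while the bromine should lower the barrier somewhat. The forecaster pictured C9-O6 as stretched beyond a full single bond, and it pictured C7-C1 as still long and only partly formed. The forecaster concluded that one bond nearly made and one far from complete would average out to a central transition state.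

Now to the calculation. Throughout, the level is B3LYP-D3(BJ)/def2-TZVP//B3LYP-D3(BJ)/def2-SVP in the gas phase and the energies are given in free energy (harmonic, 1 atm), unless something else is named; a barrier is counted from the complex of the two partners. Charges are IAO charges and bond orders are Wiberg bond orders in the IAO basis, at B3LYP-D3(BJ)/def2-SVP.

The frontier orbitals of the two molecules come in at the start. Partner A has the HOMO of partner A at -6.5 eV at B3LYP-D3(BJ)/def2-SVP and the LUMO of partner A at -2.3 eV at B3LYP-D3(BJ)/def2-SVP. Partner B has the HOMO of partner B at -6.9 eV at B3LYP-D3(BJ)/def2-SVP and the LUMO of partner B at -0.8 eV at B3LYP-D3(BJ)/def2-SVP. The gap from the HOMO of partner B to the LUMO of partner A at B3LYP-D3(BJ)/def2-SVP, 4.6 eV, is smaller than the gap from the HOMO of partner A to the LUMO of partner B at B3LYP-D3(BJ)/def2-SVP, 5.8 eV. As the two molecules meet, partner B has given up 0.11 e of charge at the transition state, and partner A has taken up 0.11 e of charge at the transition state.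

Next comes the geometry of the saddle point. The optimised structure has C7-C1 at 2.38 Å at the transition state. The forecast of 2.30 Å for C7-C1 is 0.08 Å shorter than the calculated value and counts as a hit. The second new contact in this structure appears as C9-O6 at 1.71 Å. The forecast of 1.80 Å for C9-O6 is 0.09 Å longer than the calculated value and counts as a hit. For comparison, the closed ring has C7-C1 at 1.54 Å at the product end of the path and C9-O6 at 1.36 Å.

What does it cost to bring each molecule to its geometry at the saddle point? The electronic distortion energy of partner A at B3LYP-D3(BJ)/def2-SVP in the gas phase, 20.7 kcal/mol, is larger than that of partner B, 7.0 kcal/mol. Against this cost stands an electronic interaction energy of -15.2 kcal/mol between the two distorted partners at the transition state at B3LYP-D3(BJ)/def2-SVP in the gas phase. The 20.7 kcal/mol of electronic energy to distort partner A, the 7.0 kcal/mol of electronic energy to distort partner B and the electronic interaction energy of -15.2 kcal/mol between them add up to the barrier of 12.5 kcal/mol in electronic energy above the separated molecules at B3LYP-D3(BJ)/def2-SVP in the gas phase. The barrier that the question asks for comes out as a barrier in free energy (harmonic, 1 atm) above the complex of the two partners at B3LYP-D3(BJ)/def2-TZVP//B3LYP-D3(BJ)/def2-SVP in the gas phase that comes to 22.7 kcal/mol. The blind forecast of 27.0 kcal/mol for the barrier in free energy (harmonic, 1 atm) above the complex of the two partners at B3LYP-D3(BJ)/def2-TZVP//B3LYP-D3(BJ)/def2-SVP in the gas phase lies 4.3 kcal/mol over the calculated value. The path runs in one stage. For the step as a whole, the calculation has a reaction energy of -20.4 kcal/mol in free energy (harmonic, 1 atm) between the minima at the two ends of the path at B3LYP-D3(BJ)/def2-TZVP//B3LYP-D3(BJ)/def2-SVP in the gas phase.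

That leaves the bonds themselves. The two bonds drawn double in the reactants appear as C7-C9 with a bond order of 1.36 at the transition state and C1-O6 with a bond order of 1.43. The two new bonds stand at C7-C1 with a bond order of 0.27 and C9-O6 with a bond order of 0.50. How far have the new bonds come? C7-C1 has covered 27% of the way to its product bond order, and C9-O6 has covered 47% of the way to its product bond order. The two forming bonds have made 37% of their change in bond order on average, with a synchronicity of 0.73 at the transition state. As for the look of the saddle point, the blind forecast that the transition state would be central does not hold: the saddle point is early.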